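The structure as drawn, `COC(=O)C[C:3]1=[CH:9][C@H:7]2[CH:4]=[CH:6][C@@H:2]1O2`, is a bicycle in which a single oxygen atom bridges the two ring-junction carbons C2 and C7. Each bridgehead has two further carbon neighbours: C2 is bonded to C3 and C6, and C7 is bonded to C9 and C4. Two carbon-carbon double bonds complete the frame, one between C3 and C9 and the other between C4 and C6. The bridgeheads, C4, C6 and C9 each carry a hydrogen atom. C3 carries the one substituent of the frame, a methylene group that leads on to the ester group, and this places the ester group one carbon away from the ring.

From this one structure two paths lead apart, and each breaks two carbon-carbon bonds at the bridgeheads. Path 1 breaks C7-C4 and C2-C6. C4 and C6 leave as `C#C`, and the remaining ring atoms stay with the oxygen as the furan `COC(=O)C[c:3]1[cH:9][cH:7]o[cH:2]1`, which keeps the side chain on C3. Path 2 breaks C7-C9 and C2-C3. C3 and C9 leave with the side chain as `C#CCC(=O)OC`, and the remaining ring atoms stay with the oxygen as the plain furan `[cH:6]1[cH:4][cH:7]o[cH:2]1`. C2, C7 and the oxygen end up in the furan on either path, and the two paths differ in where the side chain ends up.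

The forecaster pictured the departing carbons taking on alkyne character in the transition state. The forecaster argued that an alkyl-type group on such a carbon would support that developing unsaturation. The forecaster reasoned that the furan would form either way, and that the substituted alkyne would benefit from the group. The forecaster thought that the ester group would exert a mild inductive pull too remote to reverse this. The forecaster expected that path 2 would have the lower barrier.

What follows is electronic energy at ωB97M-V/def2-TZVP on geometries from B3LYP-D3(BJ)/def2-SVP in the gas phase wherever nothing else is named, with each barrier counted from the reactant at its lowest located minimum. The blind forecast that path 2 would have the lower barrier does not hold: the barrier in electronic energy above the reactant at its lowest located minimum at ωB97M-V/def2-TZVP//B3LYP-D3(BJ)/def2-SVP in the gas phase on path 2, 41.9 kcal/mol, and that on path 1, 41.3 kcal/mol, are about the same.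

Next come the two transition states, taken one path at a time, with attention to the pair of bonds that break on each. Bond orders are Wiberg bond orders in the IAO basis and charges are IAO charges, at B3LYP-D3(BJ)/def2-SVP. On path 1 the bonds in question are those to C4 and C6. C7-C4 has covered 60% of the way to its product bond order at the transition state of path 1, and C2-C6 has covered 58% of the way to its product bond order. At the transition state of path 1, C7-C4 and C2-C6 are about equally far along. On path 2 the bonds in question are those to C3 and C9. C2-C3 has covered 61% of the way to its product bond order at the transition state of path 2, and C7-C9 has covered 58% of the way to its product bond order. C2-C3 and C7-C9 are about equally far along at the transition state of path 2. The transition state is central in both paths.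

Now the two barriers side by side. The barrier in electronic energy above the reactant at its lowest located minimum at ωB97M-V/def2-TZVP//B3LYP-D3(BJ)/def2-SVP in the gas phase of path 1 and that of path 2 lie 0.6 kcal/mol apart, which counts as about the same. Path 1 and path 2 lie too close to name a winner.

The atoms that stay in the furan and those that leave can be looked at apart. At the bridgeheads, the two paths are about the same in the charge on C7 and the charge on C2, all at the transition state. The departing carbons of path 1 are C6 and C4, both bearing hydrogen, and that transition state shows a charge of -0.22 e on C6 at the transition state of path 1 and a charge of -0.23 e on C4. The departing carbons of path 2 are C3, which bears the side chain, and C9, and the optimised structure there has a charge of -0.06 e on C3 at the transition state of path 2 and a charge of -0.23 e on C9.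

For the separated fragments at the end of each path, the reaction energy in electronic energy between the separate, relaxed molecules of the two sides at ωB97M-V/def2-TZVP//B3LYP-D3(BJ)/def2-SVP in the gas phase on path 2, 16.3 kcal/mol, and that on path 1, 17.2 kcal/mol, are about the same. One further pair of barriers comes from the method that supplied the geometries. The barrier in electronic energy above the reactant at its lowest located minimum at B3LYP-D3(BJ)/def2-SVP in the gas phase on path 2, 36.3 kcal/mol, and that on path 1, 36.3 kcal/mol, are about the same.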